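The bonds to be made and changed are those of `[CH:8]#[N+:9][S-:6].CC[C:1](C=O)=[CH2:3]>>CC[C@@:1]1(C=O)[CH:8]=[N:9][S:6][CH2:3]1`: C8-C1 and S6-C3 form, C8-N9 drops to a double bond, and C1-C3 drops to a single bond. As drawn, from left to right, this step is a 1,3-dipolar cycloaddition of a nitrile sulfide to an alkene. The nitrile sulfide `[CH:8]#[N+:9][S-:6]` is a chain of three heavy atoms, C8, N9 and S6. C8 bears one hydrogen and is joined to N9 by a triple bond. N9 carries a formal positive charge. S6 is bonded to N9 alone and carries a formal negative charge. The two ends of this chain are C8 and S6, and these are the atoms that take up the new bonds; N9 stands between them and gains no new neighbour. The alkene `CC[C:1](C=O)=[CH2:3]` has its double bond between C1 and C3. C3 is a methylene end, bearing two hydrogens. C1 bears no hydrogen: its two substituents are an ethyl group and a formyl group, both attached through carbon. No bond inside the ethyl group or the formyl group changes. The labels pair the ends of the two molecules: C8, the end with the hydrogen, is joined to the substituted carbon C1, and S6 is joined to the methylene end C3. The product `CC[C@@:1]1(C=O)[CH:8]=[N:9][S:6][CH2:3]1` contains a new five-membered ring of C1, C8, N9, S6 and C3, and the formal charges are gone. C1 is now a quaternary stereocentre, drawn as one configuration, with the ethyl group, the formyl group, C8 and C3 as its neighbours. C8 keeps its hydrogen, and C3 is a ring methylene bonded to S6. In this class two molecules meet at the saddle point; level, geometries and harmonic frequencies: B3LYP-D3(BJ)/def2-SVP, gas phase; both barriers count from the separated molecules. Added here is the change in zero-point energy, the energy that a molecule's vibrations keep even at absolute zero. The barrier goes from 2.0 kcal/mol in electronic energy to 3.3 kcal/mol with zero-point energy: by +1.3 kcal/mol. 491 reactions of the class are counted: their median correction is +1.0 kcal/mol, and four of five run from +0.7 kcal/mol to +1.3 kcal/mol. What to try on a further reaction of the class: add 1.0 kcal/mol, allow a margin of 0.3 kcal/mol; at least four cases in five stayed inside that. For this reaction the sum is 3.0 kcal/mol, the computed barrier 3.3 kcal/mol: a gap of 0.3 kcal/mol, inside the margin.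

How often such an estimate holds was counted on some computed cases of the class; for further cases it may hold less often.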